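`CC(C)O[C:4](=[O:6])[CH2:5][SiH:3](C)C>>CC(C)O[C:4]([O:6][SiH:3](C)C)=[CH2:5]`

`C[SiH:3](C)[CH2:5][C:4](c1cc(F)cc(F)c1)=[O:6]>>C[SiH:3](C)[O:6][C:4](c1cc(F)cc(F)c1)=[CH2:5]`

Each of the two reactions drawn here, read from left to right, is a 1,3-shift of a silyl group from carbon to oxygen.

Both reactions share one reacting chain: a silicon atom, Si3, carrying two methyl groups and one hydrogen, is bonded to the methylene carbon C5, and C5 is bonded to the carbonyl carbon C4, which bears the carbonyl oxygen O6. In both reactions the bond Si3-O6 forms and the bond Si3-C5 breaks; C5-C4 rises to a double bond and C4-O6 drops to a single bond. The one group that is changed sits directly on C4, an atom of the reacting chain whose bonds to C5 and O6 both change order. In the isopropoxy member that group is an isopropoxy group, joined to C4 through its oxygen, and the reactant is an ester. In the 3,5-difluorophenyl member it is a 3,5-difluorophenyl ring, joined to C4 through a ring carbon, with two fluorine atoms meta to that carbon, and the reactant is an aryl ketone. The product of the isopropoxy member is a ketene acetal, in which C4 bears the isopropoxy oxygen and the silylated O6. The product of the 3,5-difluorophenyl member is a silyl enol ether, in which C4 bears the ring and the silylated O6. C5 is a terminal methylene in both products.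

At 1.0 kcal/mol or less a gap counts as too close to call; both levels are asked on one set of geometries, optimised at B3LYP-D3(BJ)/def2-SVP; electronic energy and the gas phase hold for every barrier here; for either member a barrier is the height above the reactant at its lowest located minimum. At B3LYP-D3(BJ)/def2-SVP the barrier is 37.8 kcal/mol for the isopropoxy member and 33.1 kcal/mol for the 3,5-difluorophenyl member; the gap is 4.7 kcal/mol, and the lower barrier is the 3,5-difluorophenyl member's. The isopropoxy member's barrier stands at 34.1 kcal/mol and the 3,5-difluorophenyl member's at 29.9 kcal/mol at ωB97M-V/def2-TZVP: the 3,5-difluorophenyl member has the lower one, by 4.2 kcal/mol. With the change of level the isopropoxy member's barrier moves by -3.7 kcal/mol and the 3,5-difluorophenyl member's by -3.2 kcal/mol; taken as the 3,5-difluorophenyl member's barrier less the isopropoxy member's, the gap is -4.7 kcal/mol at B3LYP-D3(BJ)/def2-SVP and -4.2 kcal/mol at ωB97M-V/def2-TZVP, a move of 0.5 kcal/mol. Across 196 counted pairs of 185 reactions in this class, a single barrier moves by a median of 3.4 kcal/mol, the gap of a pair by a median of 0.4 kcal/mol, signs left aside; eight of ten gaps keep within 0.8 kcal/mol; counted over the 127 pairs whose gap is called at B3LYP-D3(BJ)/def2-SVP: the same order at ωB97M-V/def2-TZVP in 117, the other order in none, too close to call in 10; this pair is one of those counted. Where a further pair of the class comes in, what the gap is at B3LYP-D3(BJ)/def2-SVP serves as the estimate at ωB97M-V/def2-TZVP, and 0.8 kcal/mol is what eight of ten keep within; the barriers themselves move at least twice as far: 3.4 kcal/mol in the median against 0.4 kcal/mol; the 0.8 kcal/mol comes from the spread of the gaps' moves and holds nothing of the error of either level. For this pair the gap's move is 0.5 kcal/mol: within the 0.8 kcal/mol of eight in ten; the 3,5-difluorophenyl member has the lower barrier at B3LYP-D3(BJ)/def2-SVP and at ωB97M-V/def2-TZVP alike: the order holds.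

How often such an estimate holds was counted on some computed cases of the class; for further cases it may hold less often.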